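The bonds first: in `C/[C:3](=[N:1]\C1CC1)[N-:5][N+:4]#[C:2]c1ccc(C#N)cc1>>C[c:3]1[n:1](C2CC2)[c:2](-c2ccc(C#N)cc2)[n:4][n:5]1` we have to make C2-N1, and the drawing shows no bond broken. Let us read the left side along the chain. C3 carries the methyl group and is double-bonded to N1, and N1 carries the cyclopropyl group. C3 is also joined to N5, which has the formal minus charge. N5 is joined to N4, which has the formal plus charge, and N4 is triple-bonded to C2, the carbon that bears the cyanophenyl ring. C2-N1 joins the two ends of this chain, so N1, C3, N5, N4 and C2 make up the five-membered ring of the product, and both formal charges are gone there. In the drawn product C3-N1 drops to a single bond and N5-C3 rises to a double bond, while C2-N4, triple on the left, stands as a ring bond on the right. The step drawn here, read from left to right, is a ring closure of an N-imidoyl nitrile imine to a 4H-1,2,4-triazole.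

We have three questions on the board. How high is the barrier to closing C2-N1? What reaction energy goes with it? And how far do these two numbers differ from one level to the next? The saddle point and the minima on both sides are optimised at B3LYP-D3(BJ)/def2-SVP, and every other level we look at is a single point on those geometries. We write down one convention: the setting, unless another is named: electronic energy, B3LYP-D3(BJ)/def2-SVP, the gas phase, with a barrier measured from the reactant at its lowest located minimum.

The closure comes with a barrier that comes to 4.9 kcal/mol above the reactant at its lowest located minimum, in electronic energy at B3LYP-D3(BJ)/def2-SVP in the gas phase. For the whole step the calculation gives a reaction energy of -53.4 kcal/mol between the reactant and the product, each at its lowest located minimum, in electronic energy at B3LYP-D3(BJ)/def2-SVP in the gas phase.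

We begin by changing the basis set alone, with B3LYP-D3(BJ)/6-31G(d). The closure then has a barrier that comes to 3.5 kcal/mol above the reactant at its lowest located minimum, in electronic energy at B3LYP-D3(BJ)/6-31G(d)//B3LYP-D3(BJ)/def2-SVP in the gas phase. The whole step comes with a reaction energy of -56.2 kcal/mol between the reactant and the product, each at its lowest located minimum, in electronic energy at B3LYP-D3(BJ)/6-31G(d)//B3LYP-D3(BJ)/def2-SVP in the gas phase. We note the shift on the board: in electronic energy in the gas phase, the change from B3LYP-D3(BJ)/def2-SVP to B3LYP-D3(BJ)/6-31G(d)//B3LYP-D3(BJ)/def2-SVP lowers the barrier, counted from the reactant at its lowest located minimum, by 1.4 kcal/mol.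

Now we return to the original basis set and take PBE0-D3(BJ)/def2-SVP. On the same geometries we find a barrier that comes to 5.3 kcal/mol above the reactant at its lowest located minimum, in electronic energy at PBE0-D3(BJ)/def2-SVP//B3LYP-D3(BJ)/def2-SVP in the gas phase. Beside it we write a reaction energy of -59.0 kcal/mol between the reactant and the product, each at its lowest located minimum, in electronic energy at PBE0-D3(BJ)/def2-SVP//B3LYP-D3(BJ)/def2-SVP in the gas phase. In electronic energy in the gas phase, the change from B3LYP-D3(BJ)/def2-SVP to PBE0-D3(BJ)/def2-SVP//B3LYP-D3(BJ)/def2-SVP moves the barrier, counted from the reactant at its lowest located minimum, by 0.4 kcal/mol: the two values count as about the same.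

Two levels remain, each with a functional and a basis set of its own. We take M06-2X/6-311+G(d,p) next. The closure of the ring now comes with a barrier that comes to 6.3 kcal/mol above the reactant at its lowest located minimum, in electronic energy at M06-2X/6-311+G(d,p)//B3LYP-D3(BJ)/def2-SVP in the gas phase. The step as a whole has a reaction energy of -60.5 kcal/mol between the reactant and the product, each at its lowest located minimum, in electronic energy at M06-2X/6-311+G(d,p)//B3LYP-D3(BJ)/def2-SVP in the gas phase. In electronic energy in the gas phase, the change from B3LYP-D3(BJ)/def2-SVP to M06-2X/6-311+G(d,p)//B3LYP-D3(BJ)/def2-SVP raises the barrier, counted from the reactant at its lowest located minimum, by 1.4 kcal/mol.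

That leaves ωB97M-V/def2-TZVP. Its single points give a barrier that comes to 4.2 kcal/mol above the reactant at its lowest located minimum, in electronic energy at ωB97M-V/def2-TZVP//B3LYP-D3(BJ)/def2-SVP in the gas phase. For the two ends of the step we write a reaction energy of -63.3 kcal/mol between the reactant and the product, each at its lowest located minimum, in electronic energy at ωB97M-V/def2-TZVP//B3LYP-D3(BJ)/def2-SVP in the gas phase. In electronic energy in the gas phase, the change from B3LYP-D3(BJ)/def2-SVP to ωB97M-V/def2-TZVP//B3LYP-D3(BJ)/def2-SVP moves the barrier, counted from the reactant at its lowest located minimum, by 0.7 kcal/mol: the two values count as about the same.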